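What changes in the step `[H]/N=[CH:2]/[CH:5]=[N:3]/N>>N=[C:2]=[CH:5][NH:3]N`, and how high is its barrier?

The reactant is an open, uncharged chain of five heavy atoms, with nitrogen at both ends. C2 carries H2, a double bond to the imine nitrogen, which bears one hydrogen, and a single bond to C5. C5 carries one hydrogen and a double bond to N3, and N3 carries an amino group. The two carbon-nitrogen double bonds stand on either side of C5-C2, so the chain reads as an imine joined to a hydrazone. The bonds that change in this step: a hydrogen-nitrogen bond forms, a carbon-hydrogen bond breaks, a carbon-carbon single bond becomes a double bond and a carbon-nitrogen double bond becomes a single bond; the members of its class, steps that start from one molecule, drawn from two public data sets and recomputed here, share this pattern. The sorting looks at the changing bonds and at which of them share an atom, at nothing beyond in the molecule; the members hold up to 8 non-hydrogen atoms.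

The hydrogen that changes partner is H2. It is bound to C2 in the reactant and to N3 in the product, two atoms that share C5 as their neighbour and have no bond between them. N3-H2 forms and C2-H2 breaks in the same step. C5-C2 rises to a double bond, and C5-N3 drops to a single bond. The product is an isomer of the reactant with a ketenimine unit: C2 now bears two double bonds, one to the imine nitrogen and one to C5, and N3 now bears the former H2, C5 and the amino group, all through single bonds. At the saddle point, C2, C5, N3 and H2 form a ring of four atoms.

The two barriers are taken from the minimum at the reactant end of the path; one level serves throughout, B3LYP-D3(BJ)/def2-SVP, for geometries and harmonic frequencies too; free energies are for an ideal gas at 1 atm, 298.15 K; in this class one molecule passes through the saddle point. Zero-point energy, thermal enthalpy and entropy all change on the way up; the first two changes, and minus the temperature times the third, make the electronic barrier a free energy of activation. -3.9 kcal/mol: that is the correction of this step, whose barrier is 72.9 kcal/mol in electronic energy and 69.0 kcal/mol in free energy. Over 89 counted steps of the class: a median correction of -3.9 kcal/mol, -4.6 kcal/mol to -3.3 kcal/mol for four in five; this step's correction lies inside that range. With 3.9 kcal/mol taken off, the electronic barrier met the barrier in free energy within 0.7 kcal/mol in at least four of five counted steps; the same serves for a further step of the class. On this step the rule predicts 69.0 kcal/mol, the calculation finds 69.0 kcal/mol, 0.0 kcal/mol away, inside the margin.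

How often such an estimate holds was counted on some computed cases of the class; for further cases it may hold less often.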